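Notes on two reactions: the hydrogen member, `C[N:7]([CH:8]=[O:4])[SiH:2](C)C>>C/[N:7]=[CH:8]/[O:4][SiH:2](C)C`, and the difluoromethyl member, `C[N:7]([C:8](C(F)F)=[O:4])[SiH:2](C)C>>C/[N:7]=[C:8](\C(F)F)[O:4][SiH:2](C)C`.

The two reactions shown share their class: either one, taken from left to right as drawn, is a 1,3-shift of a silyl group from nitrogen to oxygen.

Same in both reactions: a dimethylsilyl group with Si2 as its silicon, a methyl group on N7, and one set of bond changes, which I'll write down once for the pair. Left-hand side of each member: an amide. N7 is bonded to Si2 and, by a single bond, to C8, and C8 is double-bonded to O4. Right-hand side of each member: N7 is double-bonded to C8, C8 is single-bonded to O4, and O4 is bonded to Si2. Going through the drawing, Si2-O4 is the new bond and Si2-N7 is lost. N7-C8 rises to a double bond. C8-O4 drops to a single bond. The one changed group is the substituent on C8: a hydrogen atom in the hydrogen member, a difluoromethyl group in the difluoromethyl member. On both sides of each reaction it stands directly on C8, an atom whose bonds change, with N7 and O4 as the neighbours of C8. Si2 is two bonds from C8 on each side: through N7 on the left, through O4 on the right.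

Right-hand side less left-hand side, taken between the reactant and the product, each at its lowest located minimum: that is either member's reaction energy; a difference of 1.0 kcal/mol or less is too close to call; above that, the lower reaction energy is the more negative or less positive one; neither kind of energy has structures of its own: structures and harmonic frequencies are those of B3LYP-D3(BJ)/def2-SVP; the four reaction energies are computed at B3LYP-D3(BJ)/def2-SVP for the gas phase; free energy is meant at 298.15 K, with each molecule as an ideal gas at 1 atm.

The reaction energies in electronic energy are 4.7 kcal/mol (the hydrogen member) and 4.5 kcal/mol (the difluoromethyl member), 0.2 kcal/mol from each other: no lower member is named.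

In free energy, 4.5 kcal/mol is computed as the reaction energy of the hydrogen member, 3.2 kcal/mol as that of the difluoromethyl member: the difluoromethyl member is lower in reaction energy by 1.3 kcal/mol.

The difference, the difluoromethyl member's reaction energy less the hydrogen member's, is itself a reaction energy: that of a formal exchange, the difluoromethyl member's reaction run forwards and the hydrogen member's run backwards.

From electronic energy to free energy, -0.2 kcal/mol is the shift of the hydrogen member's reaction energy and -1.3 kcal/mol that of the difluoromethyl member's; the difference was -0.2 kcal/mol and becomes -1.3 kcal/mol: a change of 1.1 kcal/mol.

For this class the count runs over 216 pairs, which draw on 160 reactions: a reaction energy shifts by 0.9 kcal/mol in the median, a difference by 0.5 kcal/mol (sizes only); eight in ten differences change by 1.0 kcal/mol at most; a lower member can be named in electronic energy in 95 pairs: in free energy the same member is lower in 66, the other in none, and the call is too close in 29; the pairs counted for the class include this pair.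

For a pair of the class that was not counted, take the difference in free energy to be its value in electronic energy: within 1.0 kcal/mol of that value eight times out of ten; the ranking is kept in 66 of 95 ranked pairs; single reaction energies are shifted more, but less than twice as much: 0.9 kcal/mol against 0.5 kcal/mol in the median; the counts compare one setting with the other and give no verdict on the harmonic treatment.

The rule, applied to this pair, misses by 1.1 kcal/mol, outside the 1.0 kcal/mol allowed; no ranking can be given in electronic energy; in free energy the difluoromethyl member is the lower.

How often such an estimate holds was counted on some computed cases of the class; for further cases it may hold less often.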